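`C[C:7]1=[C:1](c2cccc(C#N)c2)[CH2:9]S[CH2:3]1>>C[c:7]1[c:1](-c2cccc(C#N)c2)[cH:9]s[cH:3]1.[H][H]`

`C[C:7]1=[C:1](Cc2ccccc2)[CH2:9]S[CH2:3]1>>C[c:7]1[c:1](Cc2ccccc2)[cH:9]s[cH:3]1.[H][H]`

Each of the two reactions drawn here, read from left to right, is a loss of dihydrogen from a five-membered ring (a 1,4-elimination across the ring).

The two reactants differ at a single position: C1 carries a 3-cyanophenyl group in the 3-cyanophenyl member and a benzyl group in the benzyl member. The 3-cyanophenyl group is a benzene ring bonded directly to C1, with the cyano group meta to that bond. The benzyl group places a methylene carbon between C1 and an unsubstituted phenyl ring. Each reactant is a dihydrothiophene: a five-membered ring made up of the sulfur atom, C3, C7, C1 and C9, with the sulfur bonded to C3 and C9. C1 and C7 share the double bond of the ring, and C7 bears a methyl group. H3 is one of the two hydrogens on C3, and H9 is one of the two on C9. In both reactions H9-C9 breaks, C3-H3 breaks and H9-H3 forms. Within the ring, C1-C7 drops to a single bond, C9-C1 rises to a double bond and C7-C3 rises to a double bond. The varied group stands on neither carbon that gives up a hydrogen: C1 is bonded directly to C9 and lies two bonds from C3. The products are dihydrogen and a thiophene that keeps the methyl group on C7 and the varied group on C1.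

The two barriers have the same kind of zero: the reactant at its lowest located minimum; both kinds of energy rest on the geometries computed at B3LYP-D3(BJ)/def2-SVP, and the harmonic frequencies are computed there too; no lower barrier is named where the two lie within 1.0 kcal/mol; all barriers here come from one level, B3LYP-D3(BJ)/def2-SVP, in the gas phase; the free energies are for 298.15 K, each molecule taken as an ideal gas at 1 atm. The 3-cyanophenyl member's barrier stands at 59.3 kcal/mol and the benzyl member's at 60.3 kcal/mol in electronic energy; with 1.0 kcal/mol between the two, the barriers are too close to call. The 3-cyanophenyl member comes to a barrier of 55.5 kcal/mol in free energy, the benzyl member to one of 56.7 kcal/mol: the two lie 1.2 kcal/mol apart, and the 3-cyanophenyl member has the lower barrier. With the change of the kind of energy the 3-cyanophenyl member's barrier moves by -3.8 kcal/mol and the benzyl member's by -3.6 kcal/mol; the benzyl member's barrier less the 3-cyanophenyl member's makes a gap of +1.0 kcal/mol before the change and of +1.2 kcal/mol after, a move of 0.2 kcal/mol. Among 245 counted pairs that 213 reactions of the class form, the sizes of the moves have these medians: 4.0 kcal/mol for a barrier, 0.3 kcal/mol for a gap; for eight of ten gaps the move is 0.6 kcal/mol or less; where the gap is called in electronic energy, in 72 pairs, the order holds in free energy in 52, turns in none and is too close to call in 20; the count takes in this pair too. Should a further pair of this class come up, the gap in electronic energy stands for the gap in free energy, give or take 0.6 kcal/mol in eight cases of ten; a single barrier is another matter: its median move, 4.0 kcal/mol, is at least twice the gap's, 0.3 kcal/mol; these numbers are on the change of the kind of energy alone, not on how true the harmonic treatment is. Worked on this pair: a move of 0.2 kcal/mol, within the allowance of 0.6 kcal/mol; and an order that cannot be called in electronic energy is called in free energy: the lower barrier is the 3-cyanophenyl member's.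

How often such an estimate holds was counted on some computed cases of the class; for further cases it may hold less often.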